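`CC(=O)[N-:8][N+:6](C)=[CH2:5].C=CC[CH:7]=[CH2:2]`

Two bonds have to be made in this step, C5-C7 and N8-C2, and none has to be broken. The first reactant is `CC(=O)[N-:8][N+:6](C)=[CH2:5]`. Its methylene carbon C5 is drawn with a double bond to the positively charged N6, which also bears a methyl group, and N6 is joined to the negatively charged N8, the nitrogen that carries the acetyl group. The second reactant is `C=CC[CH:7]=[CH2:2]`, a chain of five carbons with a double bond at each end. Only one of these double bonds reacts, the one between C7 and the terminal C2. The allyl remainder stays as a substituent on C7.

As C5-C7 forms and N8-C2 forms, C5-N6 drops to a single bond and C7-C2 drops to a single bond. The formal charges on N6 and N8 are gone in the product. The product `C=CC[C@H:7]1[CH2:5][N:6](C)[N:8](C(C)=O)[CH2:2]1` holds a ring of five atoms: C7, C5, N6, N8 and C2. C7 becomes a stereocentre that carries the allyl group. The saddle point located for this step has the exo shape.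

The saddle point and the minima on both sides were optimised at a single level, and every other level enters as a single point on those geometries. For what comes next, the level is B3LYP-D3(BJ)/def2-SVP in the gas phase and the energies are given in electronic energy, unless something else is named; a barrier is counted from the separated molecules. How high is the barrier, and how does its value depend on the level at which it is evaluated? The shifts come before the barriers themselves, and the levels are taken in the order of their names, beginning with the same functional in another basis set.

With that change of basis set, set against B3LYP-D3(BJ)/def2-SVP, B3LYP-D3(BJ)/6-31G(d)//B3LYP-D3(BJ)/def2-SVP moves the barrier, counted from the separated molecules, by 0.2 kcal/mol, which counts as about the same, both in electronic energy in the gas phase. For the next level, set against B3LYP-D3(BJ)/def2-SVP, M06-2X/def2-TZVP//B3LYP-D3(BJ)/def2-SVP raises the barrier, counted from the separated molecules, by 5.7 kcal/mol, both in electronic energy in the gas phase. Then, set against B3LYP-D3(BJ)/def2-SVP, PBE0-D3(BJ)/def2-TZVP//B3LYP-D3(BJ)/def2-SVP raises the barrier, counted from the separated molecules, by 2.1 kcal/mol, both in electronic energy in the gas phase. Two range-separated levels remain. For one of them, set against B3LYP-D3(BJ)/def2-SVP, ωB97M-V/def2-TZVP//B3LYP-D3(BJ)/def2-SVP raises the barrier, counted from the separated molecules, by 5.5 kcal/mol, both in electronic energy in the gas phase. For the other, set against B3LYP-D3(BJ)/def2-SVP, ωB97X-D/def2-SVP//B3LYP-D3(BJ)/def2-SVP raises the barrier, counted from the separated molecules, by 2.6 kcal/mol, both in electronic energy in the gas phase.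

What does the barrier itself come to at each level? In the calculation, on the geometries optimised at B3LYP-D3(BJ)/def2-SVP, the saddle point's and those of the minima on both sides, the barrier in electronic energy above the separated molecules in the gas phase comes to 7.5 kcal/mol at B3LYP-D3(BJ)/def2-SVP, 7.6 kcal/mol at B3LYP-D3(BJ)/6-31G(d), 13.2 kcal/mol at M06-2X/def2-TZVP, 9.6 kcal/mol at PBE0-D3(BJ)/def2-TZVP, 13.0 kcal/mol at ωB97M-V/def2-TZVP and 10.1 kcal/mol at ωB97X-D/def2-SVP.

What remains is the energy of the ring closure as a whole. The level of the geometries yields a -48.2 kcal/mol reaction energy in electronic energy between the separate, relaxed molecules of the two sides at B3LYP-D3(BJ)/def2-SVP in the gas phase. The other basis set gives a -48.0 kcal/mol reaction energy in electronic energy between the separate, relaxed molecules of the two sides at B3LYP-D3(BJ)/6-31G(d)//B3LYP-D3(BJ)/def2-SVP in the gas phase. Next stands a -47.6 kcal/mol reaction energy in electronic energy between the separate, relaxed molecules of the two sides at M06-2X/def2-TZVP//B3LYP-D3(BJ)/def2-SVP in the gas phase. Then comes a -50.7 kcal/mol reaction energy in electronic energy between the separate, relaxed molecules of the two sides at PBE0-D3(BJ)/def2-TZVP//B3LYP-D3(BJ)/def2-SVP in the gas phase. The fifth value is a -49.8 kcal/mol reaction energy in electronic energy between the separate, relaxed molecules of the two sides at ωB97M-V/def2-TZVP//B3LYP-D3(BJ)/def2-SVP in the gas phase. The sixth single point returns a -57.1 kcal/mol reaction energy in electronic energy between the separate, relaxed molecules of the two sides at ωB97X-D/def2-SVP//B3LYP-D3(BJ)/def2-SVP in the gas phase.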